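Take the reaction as drawn, `c1csc([C:1]#[N+:4][O-:2])c1.COC[C:9]#[CH:6]>>COC[c:9]1[o:2][n:4][c:1](-c2cccs2)[cH:6]1`, and start with the bonds that have to be made: C1-C6 and O2-C9, two new bonds. And which bonds have to be broken? Read the two sides with care and you will find that no atom loses a neighbour, so nothing breaks outright.

Let us go through the partners one at a time. On the left you have `[O-:2][N+:4]#[C:1]c1cccs1`. Its carbon C1 is bonded to the sulfur-containing ring and, through a triple bond, to N4. N4 carries O2, and you can see the formal charges there: positive on N4, negative on O2. The second partner is `[CH:6]#[C:9]COC`. Its triple bond joins C6, which bears a hydrogen, to C9, which bears the methoxymethyl group.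

Now look at the right-hand side, `COC[c:9]1[cH:6][c:1](-c2cccs2)[n:4][o:2]1`. The product contains a new five-membered ring. Walk around it and you pass O2, N4, C1, C6 and C9, then come back to O2. The sulfur-containing ring stands on C1, the methoxymethyl group stands on C9, and the hydrogen is still on C6. C1-N4 and C6-C9, drawn as triple bonds on the left, are both bonds of the new ring on the right.

The step drawn here, read from left to right, is a 1,3-dipolar cycloaddition of a nitrile oxide to an alkyne.

You will need two conventions for the walk along the path. Here the level is B3LYP-D3(BJ)/def2-SVP in the gas phase, the energies are given in electronic energy and a barrier is counted from the complex of the two partners, unless something else is named. For the bonds, bond orders are Wiberg bond orders in the IAO basis.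

Keep your eye on the two pairs that must join, C1 with C6 and O2 with C9. The point at 1% of the stretch of the path in which the bonds change has an electronic energy at B3LYP-D3(BJ)/def2-SVP in the gas phase of 9.9 kcal/mol above the complex of the two partners, with 2.49 Å for C1-C6 (bond order 0.07), 2.55 Å for O2-C9 (0.06).

How high is the barrier on this path? The calculation finds a 14.1 kcal/mol barrier at B3LYP-D3(BJ)/def2-SVP in the gas phase, in electronic energy, above the complex of the two partners, and beside it stands a 16.5 kcal/mol barrier at ωB97M-V/def2-TZVP//B3LYP-D3(BJ)/def2-SVP in the gas phase, in electronic energy, above the complex of the two partners.

Where does the transition state lie? The transition state lies at 23% of the stretch of the path in which the bonds change.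

And how far have the two forming bonds come there? At the transition state the two forming bonds stand, on average, at 19% of their change in bond order; under 40% counts as early and over 60% as late, so it is early; the per cent of the stretch measures something else, the place on the way. The path runs in one stage.

Now move on through the stretch and return to C1-C6 and O2-C9, the two new bonds. The point at 97% of the stretch of the path in which the bonds change has an electronic energy at B3LYP-D3(BJ)/def2-SVP in the gas phase of 57.0 kcal/mol below the complex of the two partners, with 1.48 Å for C1-C6 (bond order 1.16), 1.48 Å for O2-C9 (1.03).

The point at 97% of that stretch is not the path's end: its energy stands 20.1 kcal/mol above the minimum at the product end of the path. In the calculation, the step has a reaction energy of -77.1 kcal/mol at B3LYP-D3(BJ)/def2-SVP in the gas phase, in electronic energy, between the minima at the two ends of the path.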